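Start with what sits on the reacting atoms in `C1C[N+:3]([O-:2])=[CH:1]C1.FC(F)(F)[N:7]=[CH2:5]>>FC(F)(F)[N:7]1[C@@H:1]2CCC[N:3]2[O:2][CH2:5]1`. The step drawn here, read from left to right, is a 1,3-dipolar cycloaddition of a nitrone to an imine. The nitrone `C1C[N+:3]([O-:2])=[CH:1]C1` is a ring of five atoms: N3, C1 and three methylene groups. N3 carries a formal positive charge and bears the oxygen O2, which carries the formal negative charge. N3 is double-bonded to C1, and its remaining neighbour is one of the ring methylene groups. C1 bears one hydrogen and the methylene group at the other end of that ring chain. The imine `FC(F)(F)[N:7]=[CH2:5]` is an open chain with a double bond between N7 and C5. C5 is a methylene end, with two hydrogens and nothing else on it. N7 bears the trifluoromethyl group and no hydrogen.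

Two bonds form between the two molecules. C1 takes N7 as a new neighbour, in the new bond C1-N7, and O2 takes C5, in the new bond O2-C5. C1-N3 drops to a single bond, and N7-C5 drops to a single bond. Nothing breaks as drawn, and every atom of both molecules is still there in the product.

The product `FC(F)(F)[N:7]1[CH2:5][O:2][N:3]2CCC[C@H:1]21` has a new ring of five atoms, running N7, C1, N3, O2, C5, and this ring shares the C1-N3 bond with the old ring. The formal charges on N3 and O2 are gone. C1 now bears its hydrogen, N3, N7 and a ring methylene group, and it is drawn as a stereocentre. C5 is now a methylene group between O2 and N7, which still bears the trifluoromethyl group.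

Electronic energies in the gas phase, barriers from the complex of the two partners; both levels on geometries from B3LYP-D3(BJ)/def2-SVP. The barriers here count from the complex to which the two molecules first bind: at M06-2X/def2-TZVP it lies 9.8 kcal/mol below them, and from them the barrier would read -0.4 kcal/mol, a negative number. From M06-2X/def2-TZVP to ωB97M-V/def2-TZVP this step's barrier goes from 9.4 kcal/mol to 9.2 kcal/mol: by -0.2 kcal/mol. Its class, 53 steps computed alike, has a median of -0.6 kcal/mol for that change, with eight of ten from -1.2 kcal/mol to -0.2 kcal/mol: this step lies at the upper edge of that span. For a next step of this class computed alike: add the class's median to the barrier at M06-2X/def2-TZVP and allow for 0.6 kcal/mol: in eight of ten or more of these steps the sum lay that near the barrier at ωB97M-V/def2-TZVP. This step's own sum, 8.8 kcal/mol, misses its barrier at ωB97M-V/def2-TZVP by 0.4 kcal/mol: within the allowance; with nothing added the two barriers lie 0.2 kcal/mol apart; this step is one of the 53 steps counted.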